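Bonds to make in `C/[CH:10]=[CH:3]/OC(F)(F)F.Clc1ccc([C:4](=[O:1])[O:2][OH:7])cc1>>C[C@H:10]1[C@H:3](OC(F)(F)F)[O:7]1.Clc1ccc([C:4]([OH:1])=[O:2])cc1`: C10-O7, C3-O7 and H7-O1. Bonds to break: O7-H7 and O7-O2.

As drawn, from left to right, this step is an epoxidation of an alkene by a peracid (the Prilezhaev reaction).

Reading the labels: in `C/[CH:10]=[CH:3]/OC(F)(F)F` C10 carries the methyl group and C3 the trifluoromethoxy group, with C10-C3 as the double bond. In `[O:1]=[C:4]([O:2][OH:7])c1ccc(Cl)cc1` O7 holds H7 and is tied to O2, and O2 sits on C4, which also has the double bond to O1. So O7 gives up both its partners, O2 and H7, and takes C10 and C3 in their place. On the right, `C[C@@H:10]1[O:7][C@H:3]1OC(F)(F)F` holds a three-membered ring of two carbons and one oxygen. The methyl group and the trifluoromethoxy group stay on their carbons, and O7 is bonded to C10 and to C3. The other molecule, `[O:2]=[C:4]([OH:1])c1ccc(Cl)cc1`, carries the former H7 on O1. C10-C3 drops to a single bond, C4-O1 drops to a single bond, and O2-C4 rises to a double bond. O2 stays on C4 throughout.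

Before any numbers, the conventions for these notes. Energies are given in electronic energy at B3LYP-D3(BJ)/def2-SVP in the gas phase, unless something else is named, and a barrier is counted from the complex of the two partners. The bond orders are of Wiberg's kind, in the IAO basis and the charges are IAO charges.

Now the path itself. Where on the way does the transition state lie? The transition state comes at 41% of the stretch of the path in which the bonds change. How high is the climb? The calculation gives a barrier of 18.0 kcal/mol in electronic energy above the complex of the two partners at B3LYP-D3(BJ)/def2-SVP in the gas phase. Beside it stands a barrier of 27.3 kcal/mol in electronic energy above the complex of the two partners at ωB97M-V/def2-TZVP//B3LYP-D3(BJ)/def2-SVP in the gas phase. How far have the bonds come at that saddle point, on average? Judged by how far the bond changes have come at the transition state, 28% on average (under 40% early, over 60% late), the transition state is early; the per cent of the stretch says where it lies on the way, which is another measure.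

Which has come further there, C10-O7 or C3-O7? At the transition state, C10-O7 and C3-O7 are about equally far along. And C10-O7 against H7-O1? At the transition state, C10-O7 is further along than H7-O1. And O7-O2 against O7-H7? At the transition state, O7-H7 is less advanced than O7-O2.

Do the bonds change together or one after the other? Along the path C10-O7 and C3-O7 change together, and along the path H7-O1 and O7-H7 change together. And O7-O2 against the two bonds at H7? Along the path O7-O2 changes before O7-H7, and along the path O7-O2 changes before H7-O1. Where do the two bonds at H7 reach their midpoint? H7-O1 is half changed at 79% of the stretch of the path in which the bonds change, and O7-H7 is half changed at 80% of that stretch.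

Take O7 and its neighbours: once 49% of the stretch of the path in which the bonds change lies behind, the electronic energy at B3LYP-D3(BJ)/def2-SVP in the gas phase has come to 17.4 kcal/mol above the complex of the two partners; C10-O7 measures 2.01 Å (bond order 0.38), C3-O7 measures 1.99 Å (0.36), H7-O1 measures 1.56 Å (0.19), O7-H7 measures 1.03 Å (0.67), O7-O2 measures 1.91 Å (0.41).

Then look at H7: once 98% of that stretch lies behind, the energy has come to -29.5 kcal/mol; C10-O7 measures 1.61 Å (bond order 0.83), C3-O7 measures 1.59 Å (0.83), H7-O1 measures 1.00 Å (0.69), O7-H7 measures 1.59 Å (0.16), O7-O2 measures 2.28 Å (0.03).

The point at 98% of that stretch is not the path's end: its energy stands 32.0 kcal/mol above the minimum at the product end of the path. The step has a reaction energy in electronic energy between the minima at the two ends of the path at B3LYP-D3(BJ)/def2-SVP in the gas phase that comes to -61.5 kcal/mol.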